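A: Start with the ring as drawn: `N#Cc1cccc([C:1]2=[CH:7][CH2:8][O:6][S@@:9](=O)[CH2:3]2)c1`. C1 carries an aryl ring with a cyano group and is double-bonded to C7. C3 is a methylene between C1 and S9, and C8 is a methylene between C7 and O6. S9 bears a further oxygen, drawn double-bonded, beside the ring oxygen O6.

B: Does the exo reactant differ?

A: Only in the configuration drawn at S9: `N#Cc1cccc(C2=CCO[S@](=O)C2)c1`. The two drawings are mirror images, and the hand is arbitrary: either enantiomer can take either path, endo or exo.

B: What has to change?

A: The step as drawn is `N#Cc1cccc([C:1]2=[CH:7][CH2:8][O:6][S@@:9](=O)[CH2:3]2)c1>>N#Cc1cccc([C:1]([CH:7]=[CH2:8])=[CH2:3])c1.O=[S:9]=[O:6]`. C3-S9 breaks, and C8-O6 breaks. C3-C1 rises to a double bond, C7-C8 rises to a double bond, and C1-C7 drops to a single bond. O6-S9 rises to a double bond. What leaves is `O=S=O`, and what remains is the diene `C=CC(=C)c1cccc(C#N)c1`.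

B: Where is the fork, with the same bonds on both sides?

A: The bonds are the same on both paths. The reacting atoms form a ring of six atoms at the transition state on each, and the paths go by the names endo and exo.

B: What would one look for in the structures alone?

A: The forecaster reasoned that the aryl group on C1 would lower both barriers about equally. It reasoned that the cyano group would be too remote to discriminate. The forecaster pictured the oxygen on S9 over the forming diene on the endo path. It reasoned that the antibonding orbital of that sulfur-oxygen bond would accept electron density from the forming pi system. The forecaster expected the lone pair on sulfur to repel the pi density on the exo path. The forecaster judged that the methylene end of the diene would add only a small cost on the endo path. The forecaster expected that the endo path would have the lower barrier. It also guessed a size for the gap. A word on the energies: the level is ωB97M-V/def2-TZVP//B3LYP-D3(BJ)/def2-SVP in the gas phase and the energies are given in electronic energy, unless something else is named; a barrier is counted from the reactant at its lowest located minimum. On the two barriers, the blind forecast that the endo path would have the lower barrier holds: the barrier in electronic energy above the reactant at its lowest located minimum at ωB97M-V/def2-TZVP//B3LYP-D3(BJ)/def2-SVP in the gas phase on the exo path, 26.2 kcal/mol, is higher than that on the endo path, 23.3 kcal/mol. The blind forecast of 2.5 kcal/mol for the gap by which the endo path would lie below the other, both barriers taken in electronic energy above the reactant at its lowest located minimum at ωB97M-V/def2-TZVP//B3LYP-D3(BJ)/def2-SVP in the gas phase, came out 0.4 kcal/mol too small, which counts as a hit.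

B: Where does that leave the two paths?

A: The endo path is favoured over the exo path, of the paths computed, and the barrier in electronic energy above the reactant at its lowest located minimum at ωB97M-V/def2-TZVP//B3LYP-D3(BJ)/def2-SVP in the gas phase of the endo path lies 2.9 kcal/mol below that of the exo path.

B: What do the breaking bonds measure at the two transition states?

A: In the optimised structures, C3-S9 at the endo transition state, 2.23 Å, is shorter than that bond at the exo transition state, 2.31 Å. For the carbon-oxygen bond, C8-O6 at the exo transition state, 1.97 Å, is shorter than that bond at the endo transition state, 2.01 Å. Bond orders are the next thing to read, and the bond orders are of Wiberg's kind, in the IAO basis, at B3LYP-D3(BJ)/def2-SVP.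

B: How do the two paths compare on the progress of those bonds?

A: The two paths are about the same in the share of its change in bond order that C3-S9 has made and the share of its change in bond order that C8-O6 has made, all at the transition state. On the position along the path, the transition state is central in both paths.

B: What about the separated products?

A: The reaction energy in electronic energy between the separate, relaxed molecules of the two sides at ωB97M-V/def2-TZVP//B3LYP-D3(BJ)/def2-SVP in the gas phase on the exo path, 9.7 kcal/mol, and that on the endo path, 9.7 kcal/mol, are about the same.

B: And the barriers at the level of the geometries?

A: A second pair of barriers stands beside the first: the barrier in electronic energy above the reactant at its lowest located minimum at B3LYP-D3(BJ)/def2-SVP in the gas phase on the endo path, 18.9 kcal/mol, is lower than that on the exo path, 21.3 kcal/mol.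

B: Does the C3-S9 distance at the transition state go along with the barrier in this pair?

A: In this pair the lower barrier in electronic energy above the reactant at its lowest located minimum at ωB97M-V/def2-TZVP//B3LYP-D3(BJ)/def2-SVP in the gas phase goes with the shorter C3-S9 distance at the transition state.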